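In `COC(=O)[c:5]1[n:10][n:11][cH:8][n:6][n:7]1.CCO[C:9]#[CH:1]>>CCO[C:9]1=[CH:1][C@@H:8]2[N:11]=[N:10][C@@:5]1(C(=O)OC)[N:7]=[N:6]2` two bonds have to be made, C5-C9 and C8-C1, and none has to be broken outright. The left-hand molecule is a six-membered ring of four nitrogen atoms and two carbon atoms, running C5, N10, N11, C8, N6, N7 and back to C5. The step drawn here, read from left to right, is a Diels-Alder reaction of an azine with an alkyne. In the azine, C5 bears a methyl ester group and C8 a hydrogen atom; the two reacting carbons stand opposite each other in the ring, each between two nitrogen atoms. The alkyne has an ethoxy group on C9 and a hydrogen atom on C1. The new bonds join the ester-bearing C5 to the ethoxy-bearing C9, and the hydrogen-bearing C8 to the hydrogen-bearing C1. Within the ring, C5-N7, C5-N10, C8-N6 and C8-N11 each drop to a single bond, while N7-N6 and N10-N11 each rise to a double bond. The triple bond C9-C1 becomes a double bond. The product is bicyclic: C5 and C8 are bridgeheads, linked through three bridges of two atoms each, namely N10 and N11, N7 and N6, C9 and C1. Each bridgehead is now a saturated carbon, C5 with the ester group and C8 with a hydrogen atom, and the new alkene bridge has the ethoxy group on C9 and a hydrogen atom on C1. Both barriers count from the separated molecules, at B3LYP-D3(BJ)/def2-SVP in the gas phase, with geometries and harmonic frequencies of that level; in this class two molecules meet at the saddle point. Vibrations keep half a quantum each even at absolute zero: the zero-point energy; its change on the way to the saddle point goes into the barrier. +1.1 kcal/mol: that is the correction of this step, whose barrier is 4.2 kcal/mol in electronic energy and 5.3 kcal/mol with zero-point energy. Among 182 steps of this class the correction runs from +0.8 kcal/mol to +1.5 kcal/mol in four cases of five, with +1.1 kcal/mol as its median; the step told here lies inside that range. Expect a further step's barrier with zero-point energy to be its electronic barrier plus 1.1 kcal/mol, with a margin of 0.4 kcal/mol, as in at least four of five counted steps of the class. Checked on this step itself: 5.3 kcal/mol from the rule, 5.3 kcal/mol from the calculation, a distance of 0.0 kcal/mol, inside the margin. B3LYP-D3(BJ)/def2-SVP puts this step's electronic barrier too low: on the same geometries ωB97M-V/def2-TZVP gives 11.9 kcal/mol.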